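A: The forecaster saw the structures, the bonds that change, the level, the medium and what was asked. It saw no number of the calculation. The step it faced is `N#Cc1cccc([C:5](=[O:2])/[CH:1]=[CH:6]\[O:9][SiH3:8])c1>>N#Cc1cccc(/[C:5]([O:2][SiH3:8])=[CH:1]/[CH:6]=[O:9])c1`.

B: What kind of step is that?

A: As drawn, from left to right, this step is a 1,5-shift of a silyl group between the two oxygens of a silyl enol ether of a 1,3-dicarbonyl compound.

B: Walk me through the atoms as drawn.

A: The aryl ring carries a cyano group and is joined to C5. In the reactant, O2 is the carbonyl oxygen on C5. The chain runs from C5 through C1 to C6, and C6 carries O9. Si8 sits on O9 and bears three hydrogens. In the product, Si8 sits on O2, and O9 is the carbonyl oxygen on C6.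

B: Which bonds have to change?

A: O2-Si8 forms and O9-Si8 breaks. C5-C1 rises to a double bond, and C1-C6 drops to a single bond. C6-O9 rises to a double bond, and O2-C5 drops to a single bond.

B: What did the forecaster make of the silicon?

A: The forecaster pictured silicon bridging the two oxygens as a five-coordinate center. It reasoned that silicon would expand its coordination readily. The forecaster expected the main cost to be the partial breaking of the strong silicon-oxygen bond, and it reasoned that the forming bond would largely repay that cost. The small hydrogens on silicon should leave the center open and lower the barrier further. On those points the forecaster guessed a value for the barrier.

B: And the look of the transition state?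

A: The forecaster reasoned that the silicon bridge would be symmetric, so the transition state should be central. Both silicon-oxygen distances should be nearly equal and stretched past a normal single bond. The forecaster expected the forming bond to O2 to be a little longer than the breaking bond to O9.

B: Then to the calculation. What separates the two sides?

A: For everything below, the level is ωB97M-V/def2-TZVP//B3LYP-D3(BJ)/def2-SVP in the gas phase and the energies are given in electronic energy, unless something else is named; a barrier is counted from the reactant at its lowest located minimum. The calculation finds a reaction energy of 1.4 kcal/mol in electronic energy between the separate, relaxed molecules of the two sides at ωB97M-V/def2-TZVP//B3LYP-D3(BJ)/def2-SVP in the gas phase.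

B: How high is the climb between them?

A: Over the top, the path has a barrier in electronic energy above the reactant at its lowest located minimum at ωB97M-V/def2-TZVP//B3LYP-D3(BJ)/def2-SVP in the gas phase that comes to 6.1 kcal/mol. The blind forecast of 16.0 kcal/mol for the barrier in electronic energy above the reactant at its lowest located minimum at ωB97M-V/def2-TZVP//B3LYP-D3(BJ)/def2-SVP in the gas phase came out 9.9 kcal/mol too high.

B: Is there any intermediate along the way?

A: The path runs in one stage.

B: Now the silicon bridge, beginning with the bond that breaks.

A: The path opens with an O9-Si8 distance of 1.72 Å at the reactant end of the path, and next comes an O9-Si8 distance of 1.90 Å at the transition state. The forecast of 1.98 Å for O9-Si8 came out 0.08 Å too long, which counts as a hit.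

B: And the bond that forms?

A: The optimised structure has an O2-Si8 distance of 1.91 Å. The forecast of 2.05 Å for O2-Si8 came out 0.14 Å too long, which counts as a hit. The path closes with an O2-Si8 distance of 1.73 Å at the product end of the path.

B: How do the two distances stand beside each other at the top?

A: O2-Si8 at the transition state, 1.91 Å, and O9-Si8, 1.90 Å, are about the same.

B: What do the electrons say?

A: Charges are IAO charges and bond orders are Wiberg bond orders in the IAO basis, at B3LYP-D3(BJ)/def2-SVP. The silicon bridge carries a bond order of 0.46 for O2-Si8 at the transition state and a bond order of 0.47 for O9-Si8. The chain has a bond order of 1.32 for C5-C1 and a bond order of 1.40 for C1-C6. Its two carbon-oxygen bonds show a bond order of 1.43 for C6-O9 and a bond order of 1.38 for O2-C5.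

B: Does charge move on the three bridge atoms?

A: The silicon starts as Si8 with a charge of 0.87 e at the reactant end of the path, and next comes Si8 with a charge of 0.85 e at the transition state. The departing oxygen starts as O9 with a charge of -0.51 e at the reactant end of the path, and next comes O9 with a charge of -0.45 e at the transition state. The receiving oxygen starts as O2 with a charge of -0.45 e at the reactant end of the path, and next comes O2 with a charge of -0.47 e at the transition state.

B: How far have the two silicon bonds come, then?

A: O2-Si8 has covered 61% of the way to its product bond order, and O9-Si8 has covered 40% of the way to its product bond order. The two forming and breaking bonds have made 50% of their change in bond order on average. The blind forecast that the transition state would be central holds: the transition state is central.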